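`C=C/[CH:4]=[N+:2](/C)[O-:9].FC[C:8]#[CH:5]>>C=C[C@@H:4]1[N:2](C)[O:9][CH:5]=[C:8]1CF`

`CC/[CH:4]=[N+:2](/C)[O-:9].FC[C:8]#[CH:5]>>CC[C@@H:4]1[N:2](C)[O:9][CH:5]=[C:8]1CF`

Read from left to right, both reactions drawn here are of one class: each is a 1,3-dipolar cycloaddition of a nitrone to an alkyne.

The one change between the two drawings is the group on C4: the vinyl member carries a vinyl group there, the ethyl member an ethyl group. In both members the nitrone is a chain of C4, N2 and O9: C4 is double-bonded to N2, N2 holds a methyl group and a positive charge, and O9 holds the negative charge. The partner is the same terminal alkyne in both members: C5 is the end carbon with its hydrogen, and C8 bears a fluoromethyl group. Two bonds form, C4-C8 and O9-C5. Nothing is drawn as breaking outright; C4-N2 drops to a single bond, and C8-C5 drops from a triple bond to a double bond. The changed group sits directly on C4, an atom that gains a new bond. Each product is a neutral five-membered ring of C4, N2, O9, C5 and C8, with the methyl group on N2, the fluoromethyl group on C8 and a double bond between C8 and C5. C4 is now a ring carbon with one hydrogen and the changed group: the vinyl member's product keeps its vinyl double bond outside the ring, and the ethyl member's product keeps its ethyl group.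

The geometries come from B3LYP-D3(BJ)/def2-SVP for both kinds of energy, the harmonic frequencies from the same level; the barriers are given at B3LYP-D3(BJ)/def2-SVP, in the gas phase, all of them; for either member a barrier is the height above the separated molecules; a gap is called only where it is larger than 1.0 kcal/mol; zero-point-corrected means that the zero-point energy of the harmonic vibrations is added to the electronic energy. In electronic energy, the vinyl member has a barrier of 6.9 kcal/mol and the ethyl member one of 5.4 kcal/mol; the gap is 1.5 kcal/mol, and the lower barrier is the ethyl member's. The barriers in the zero-point-corrected energy are 8.0 kcal/mol for the vinyl member and 6.6 kcal/mol for the ethyl member: the two lie 1.4 kcal/mol apart, and the ethyl member has the lower barrier. From electronic energy to the zero-point-corrected energy the vinyl member's barrier moves by +1.1 kcal/mol and the ethyl member's by +1.2 kcal/mol; the gap, the ethyl member's barrier less the vinyl member's, goes from -1.5 kcal/mol to -1.4 kcal/mol: a move of 0.1 kcal/mol. Taking the counted pairs of the class together, 266 pairs of 274 reactions, barriers move by 1.2 kcal/mol in the median, gaps by 0.1 kcal/mol, each taken without its sign; in eight of ten pairs the gap moves by 0.3 kcal/mol at most; 183 of the pairs have a gap that is called in electronic energy: in the zero-point-corrected energy the order is kept in 178 of these, turned round in none and too close to call in 5; this pair is among those counted. For a further pair of this class, what the gap is in electronic energy serves as the estimate in the zero-point-corrected energy, and eight of ten stay within 0.3 kcal/mol of that; a barrier by itself moves by 1.2 kcal/mol in the median, at least twice as far as a gap (0.1 kcal/mol); these numbers leave aside how near the harmonic treatment comes to the truth. The gap of this pair moves by 0.1 kcal/mol, which lies within the 0.3 kcal/mol that covers eight cases of ten; the ethyl member has the lower barrier in electronic energy and in the zero-point-corrected energy alike: the order holds.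

How often such an estimate holds was counted on some computed cases of the class; for further cases it may hold less often.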